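`O=[C:8]1[CH2:1][C:3](C2CCC2)=[CH:9][CH2:7][O:5]1`

Which bonds have to be broken, and which made, between C1, C3, C9, C7, O5 and C8 in `O=[C:8]1[CH2:1][C:3](C2CCC2)=[CH:9][CH2:7][O:5]1>>O=[C:8]=[O:5].C1CC([C:3](=[CH2:1])[CH:9]=[CH2:7])C1`?

The step drawn here, read from left to right, is a retro-hetero-Diels-Alder loss of carbon dioxide from a 3,6-dihydro-2-pyranone to a diene.

What is the reactant? It is a six-membered cyclic ester with one carbon-carbon double bond in its ring and a cyclobutyl group as its one substituent.

How are the labelled atoms linked? The ring runs from the carbonyl carbon C8 to the methylene carbon C1, on to the alkene carbons C3 and C9, then to the methylene carbon C7 and the ring oxygen O5, and back to C8.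

What sits on each of them? C8 bears the carbonyl oxygen outside the ring. C1 and C7 bear two hydrogens each, C9 bears one hydrogen, and C3 bears the cyclobutyl group. O5 bears nothing beyond its two ring neighbours.

Which bonds are lost? Two ring bonds break, C1-C8 and C7-O5. The ring comes apart into two fragments, one of C8 and O5 with the carbonyl oxygen, the other of C1, C3, C9 and C7.

What happens to the links that stay? C1-C3 rises to a double bond, and so does C9-C7. O5-C8 rises to a double bond as well. C3-C9, the double bond of the ring, drops to a single bond. Every hydrogen stays on the carbon that bore it.

What is new in the products? C8 is now the centre of carbon dioxide, and the open chain is a diene with methylene ends at C1 and C7.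

Barriers from the reactant at its lowest located minimum, in electronic energy, in the gas phase, on geometries optimised at B3LYP-D3(BJ)/def2-SVP.

-2.7 kcal/mol: by so much this step's barrier moves from B3LYP-D3(BJ)/def2-SVP, 37.3 kcal/mol, to B3LYP-D3(BJ)/def2-TZVP, 34.6 kcal/mol.

That move has a median of -2.9 kcal/mol in its class (476 steps computed alike) and runs from -3.5 kcal/mol to -2.3 kcal/mol in eight of ten: this step lies inside that span.

The barrier at B3LYP-D3(BJ)/def2-SVP with the class's median added came within 0.6 kcal/mol of the barrier at B3LYP-D3(BJ)/def2-TZVP in eight of ten or more of these steps: allow for as much on a next step of the class.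

For this step too the sum came within the allowance: 34.4 kcal/mol, 0.2 kcal/mol from its barrier at B3LYP-D3(BJ)/def2-TZVP.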